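`O[C@H:7]1[C@H]2C[O:1][C@H:5]21`

Two bonds have to break and one has to form. C5-H5 breaks and C7-C5 breaks, while C7-H5 forms: the hydrogen on C5 moves over to the neighbouring carbon C7, and the link between these two carbons is given up in the same step. The whole change reads `O[C@H:7]1[C@H]2C[O:1][C@H:5]21>>O[CH2:7][C@H]1C[O+:1]=[C-:5]1`.

In the starting material `O[C@H:7]1[C@H]2C[O:1][C@@H:5]12`, C7 carries the hydroxyl group and is part of a three-membered carbon ring. That small ring shares an edge with a four-membered ring containing O1. C5 belongs to both rings and is bonded to O1. In the product `O[CH2:7][C@@H]1[C-:5]=[O+:1]C1` the three-membered ring is gone. C7 has become the carbon of a hydroxymethyl side chain, and C5 is left with no hydrogen at all. As drawn, C5 bears a formal negative charge and O1 a formal positive one, and O1-C5 rises to a double bond.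

At the saddle point the atoms C5, C7 and H5 form a three-membered ring, with O1-C5 lying outside it. The saddle point and the minima on either side of it were optimised at B3LYP-D3(BJ)/def2-SVP; each other level is a single point on those structures.

How high is the climb to such a product? How far does the number depend on the level named with it? A word on conventions: unless something else is named, an energy here is an electronic energy at B3LYP-D3(BJ)/def2-SVP in the gas phase, and a barrier is counted from the minimum at the reactant end of the path.

The shifts are told ahead of the barriers. For this saddle point, going from B3LYP-D3(BJ)/def2-SVP to M06-2X/def2-TZVP//B3LYP-D3(BJ)/def2-SVP, in electronic energy in the gas phase, raises the barrier, counted from the minimum at the reactant end of the path, by 1.7 kcal/mol. Then the third level: going from B3LYP-D3(BJ)/def2-SVP to ωB97M-V/def2-TZVP//B3LYP-D3(BJ)/def2-SVP, in electronic energy in the gas phase, moves the barrier, counted from the minimum at the reactant end of the path, by 0.5 kcal/mol, which counts as about the same.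

Now the barriers themselves, in the same order of levels: with the saddle point and the minima on both sides kept as optimised at B3LYP-D3(BJ)/def2-SVP, the barrier in electronic energy above the minimum at the reactant end of the path in the gas phase comes to 56.2 kcal/mol at B3LYP-D3(BJ)/def2-SVP, 57.9 kcal/mol at M06-2X/def2-TZVP and 55.7 kcal/mol at ωB97M-V/def2-TZVP.

What does the product cost against the starting material? At the geometry's own level the calculation gives a 28.2 kcal/mol reaction energy in electronic energy between the minima at the two ends of the path at B3LYP-D3(BJ)/def2-SVP in the gas phase. The next level yields a 30.6 kcal/mol reaction energy in electronic energy between the minima at the two ends of the path at M06-2X/def2-TZVP//B3LYP-D3(BJ)/def2-SVP in the gas phase. The third level returns a 26.7 kcal/mol reaction energy in electronic energy between the minima at the two ends of the path at ωB97M-V/def2-TZVP//B3LYP-D3(BJ)/def2-SVP in the gas phase.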